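`Cc1c(C(=O)OC(C)C)[nH]c2c1[C:2](=[O:6])C[C@H](c1cccs1)C2.[IrH+:7]<-1<-2<-3<-4<-5(<-[cH]6[cH]1[cH-]4[cH]3[cH]26)[O:5]CC[NH:1]5C>>Cc1c(C(=O)OC(C)C)[nH]c2c1[C@H:2]([OH:6])C[C@H](c1cccs1)C2.[Ir+:7]<-1<-2<-3<-45(<-[cH-]6[cH]4[cH]3[cH]2[cH]16)[N:1](CC[O:5]5)C`

In the drawing C2-H7 and O6-H1 form while Ir7-H7 and N1-H1 break. In kind, the step is a transfer of two hydrogens, one from iridium and one from nitrogen, to a carbonyl group. The acceptor C2 sits in a six-membered ring fused to a pyrrole ring; that six-membered ring carries a thiophene ring, and the pyrrole ring carries a methyl group and an isopropyl ester. Both energies and geometries were taken from OrbMol v2, a neural network potential. In the starting complex Ir7 bears cyclopentadienyl and an amino alkoxide. N1 bears a methyl group and, together with O5, closes a five-membered ring on Ir7. An arrow in the drawing shows a ligand atom that lends electrons to the metal, and arrows from neighbouring carbons stand together for one side-on hold. The charges drawn on the metal and on its ring cancel, and the complex is neutral. The two molecules make up a single complex at the start and at the end.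

The forecaster saw the drawing, the kind of step, the method and a note on the starting form, and no number. The forecaster took the hydride on iridium to be fairly hydridic, pushed up by the anionic ring and the alkoxide on an electron-rich, neutral metal. It judged the proton on N1 only moderately acidic yet well placed to reach O6, and it pictured one concerted outer-sphere passage through a six-membered ring, with the ketone staying off the metal, the hydride leading and the proton lagging a little. The main penalty was placed in the acceptor, whose carbonyl is fed by the electron-rich pyrrole ring, with the ester only partly offsetting this, and whose reduction gives up that conjugation; a moderately high barrier seemed likely. The formally unsaturated product metal was thought to lean on donation from the amido nitrogen and the alkoxide oxygen, and the new alcohol to hydrogen-bond back, yet the lost conjugation and the strong metal-hydride bond still made the step look mildly uphill. The forecaster reasoned that an uphill step with a reluctant acceptor pointed to a somewhat late saddle point, with the new carbon-hydrogen bond far from complete and the metal-hydride bond only modestly stretched.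

OrbMol v2 imitates ωB97M-V/def2-TZVPD, and a small network taught at this level on similar steps corrected the electronic energies. Zero-point energy is left out of the electronic energies, while a hydrogen moves in this step. The measure is gas-phase electronic energy, from the starting form. The computation finds a barrier that comes to 29.5 kcal/mol. The barrier starts from a single conformer and arrangement of the partners, and a lower one may exist. For the barrier the forecast stood at 12.0 kcal/mol, 17.5 kcal/mol too low. The end lies 12.1 kcal/mol above the start. For end minus start the forecast stood at 4.0 kcal/mol, 8.1 kcal/mol too low.

In the arrangement computed, the aromatic ring on C2 points away from the ring ligand of Ir7. Ir7-H7 passes from 1.59 Å in the first minimum to 1.81 Å at the saddle. The forecast of 1.72 Å for Ir7-H7 at the saddle came out 0.09 Å too short. C2-H7 is 1.28 Å at the saddle point and 1.10 Å in the second minimum. The forecast of 1.55 Å for C2-H7 at the saddle point came out 0.27 Å too long. N1-H1 passes from 1.02 Å in the first minimum to 1.23 Å at the transition state. At the transition state the hydride lies nearer to carbon than to the metal but still bridges both, and the proton is on the move. O6-C2 measures 1.32 Å in the transition structure, against 1.22 Å in the first minimum and 1.42 Å in the second minimum. At the saddle point the angle Ir7-H7-C2 comes to 147°, and at the saddle point the angle N1-H1-O6 comes to 166°. Ir7-N1 runs from 2.14 Å in the first minimum to 2.08 Å at the saddle point and to 1.94 Å in the second minimum. At the saddle point Ir7-O5 comes to 2.01 Å; it is 2.05 Å in the first minimum and 1.96 Å in the second minimum. No length is given for O6-H1 at the saddle, where the method is less sure. In the second minimum O6-H1 measures 0.97 Å.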